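How high is the barrier of this step, when one saddle point can be quoted as several different numbers?

Start from the drawing: `O=C(c1ccc([C:5]#[N+:2][S-:4])cc1)C(F)(F)F.CO[CH:3]=[CH2:8]>>CO[C@@H:3]1[S:4][N:2]=[C:5](c2ccc(C(=O)C(F)(F)F)cc2)[CH2:8]1`. C5 carries an aryl ring with a trifluoroacetyl group in the para position, and C5 is joined to N2, which carries S4. N2 bears a formal positive charge and S4 a formal negative one. On the other partner, C3 bears the methoxy group and C8 is a plain methylene end. Two bonds form, C5-C8 and S4-C3. C8-C3 drops to a single bond, and C5-N2 drops from a triple to a double bond. The product holds a five-membered ring.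

As drawn, from left to right, this step is a 1,3-dipolar cycloaddition of a nitrile sulfide to an alkene.

From these structures, what should one anticipate? The forecaster reasoned that a nitrile sulfide should be a reactive dipole of high energy. The forecaster argued that the trifluoroacetyl group should narrow the frontier-orbital gap with the alkene. The forecaster concluded that the barrier should be low. It also expected a strongly negative reaction energy from trading two pi bonds for two new sigma bonds. Losing the unstable dipole should add to that.

Now for numbers: what follows is electronic energy at ωB97M-V/def2-TZVP on geometries from B3LYP-D3(BJ)/def2-SVP in the gas phase wherever nothing else is named, with each barrier counted from the separated molecules. The calculation gives an 8.1 kcal/mol barrier in electronic energy above the separated molecules at ωB97M-V/def2-TZVP//B3LYP-D3(BJ)/def2-SVP in the gas phase. As for the height of the saddle point, the blind forecast of 10.0 kcal/mol for the barrier in electronic energy above the separated molecules at ωB97M-V/def2-TZVP//B3LYP-D3(BJ)/def2-SVP in the gas phase was 1.9 kcal/mol too high, which counts as a hit.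

That is the bare electronic figure, so let us go through the other kinds of energy, one at a time. With zero-point energy included, the same saddle point stands at an 8.6 kcal/mol barrier in electronic energy with zero-point energy above the separated molecules at ωB97M-V/def2-TZVP//B3LYP-D3(BJ)/def2-SVP in the gas phase. Enthalpy comes next, with an 8.5 kcal/mol barrier in enthalpy above the separated molecules at ωB97M-V/def2-TZVP//B3LYP-D3(BJ)/def2-SVP in the gas phase.

The free energy of activation is the free-energy difference between the saddle point and the separated molecules, the quantity that enters a rate constant. The harmonic treatment yields a 20.6 kcal/mol barrier in free energy (harmonic, 1 atm) above the separated molecules at ωB97M-V/def2-TZVP//B3LYP-D3(BJ)/def2-SVP in the gas phase. Treating the low modes after Grimme yields a 21.6 kcal/mol barrier in free energy (low modes after Grimme, 1 atm) above the separated molecules at ωB97M-V/def2-TZVP//B3LYP-D3(BJ)/def2-SVP in the gas phase. For the other standard state, the harmonic treatment comes to an 18.7 kcal/mol barrier in free energy (harmonic, 1 M) above the separated molecules at ωB97M-V/def2-TZVP//B3LYP-D3(BJ)/def2-SVP in the gas phase. The Grimme treatment there comes to a 19.7 kcal/mol barrier in free energy (low modes after Grimme, 1 M) above the separated molecules at ωB97M-V/def2-TZVP//B3LYP-D3(BJ)/def2-SVP in the gas phase.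

Next, keep the geometries and change the method. The barrier in electronic energy above the separated molecules in the gas phase, always with the saddle point and the minima on both sides as optimised at B3LYP-D3(BJ)/def2-SVP, comes to 2.9 kcal/mol at B3LYP-D3(BJ)/def2-SVP, 5.3 kcal/mol at B3LYP-D3(BJ)/def2-TZVP, 8.2 kcal/mol at M06-2X/6-311+G(d,p) and 8.1 kcal/mol at ωB97M-V/def2-TZVP. Taken one at a time, in electronic energy in the gas phase, the change from B3LYP-D3(BJ)/def2-SVP to B3LYP-D3(BJ)/def2-TZVP//B3LYP-D3(BJ)/def2-SVP raises the barrier, counted from the separated molecules, by 2.4 kcal/mol. Likewise, in electronic energy in the gas phase, the change from B3LYP-D3(BJ)/def2-SVP to M06-2X/6-311+G(d,p)//B3LYP-D3(BJ)/def2-SVP raises the barrier, counted from the separated molecules, by 5.3 kcal/mol.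

That leaves the question of where the step leads. The step has a -36.1 kcal/mol reaction energy in electronic energy between the minima at the two ends of the path at B3LYP-D3(BJ)/def2-SVP in the gas phase. It also has a -46.6 kcal/mol reaction energy in electronic energy between the minima at the two ends of the path at ωB97M-V/def2-TZVP//B3LYP-D3(BJ)/def2-SVP in the gas phase. The separate molecules show a -52.5 kcal/mol reaction energy in electronic energy between the separate, relaxed molecules of the two sides at ωB97M-V/def2-TZVP//B3LYP-D3(BJ)/def2-SVP in the gas phase. The blind forecast of -47.0 kcal/mol for the reaction energy in electronic energy between the separate, relaxed molecules of the two sides at ωB97M-V/def2-TZVP//B3LYP-D3(BJ)/def2-SVP in the gas phase was 5.5 kcal/mol too high.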